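`O=c1o[cH:3][c:8](C(F)(F)F)[cH:6][cH:4]1.CC(C)(C)[C:5]#[CH:9]>>CC(C)(C)[C:5]1=[CH:9][C@H:3]2OC(=O)[C@@H:4]1[CH:6]=[C:8]2C(F)(F)F`

`O=c1o[cH:3][c:8](C(F)(F)F)[cH:6][cH:4]1.FC(F)[C:5]#[CH:9]>>O=C1O[C@H:3]2[C:8](C(F)(F)F)=[CH:6][C@@H:4]1[C:5](C(F)F)=[CH:9]2`

Read from left to right, both reactions drawn here are of one class: each is a Diels-Alder reaction of a 2-pyrone with an alkyne.

What stays the same in the tert-butyl member and the difluoromethyl member is the pyrone, a six-membered ring of five carbons and one oxygen, with a carbonyl group beside the ring oxygen. Going round from that oxygen, the ring runs through C3, C8, C6 and C4 and back to the carbonyl carbon. A trifluoromethyl group sits on C8, and hydrogens sit on C3, C6 and C4. Those four carbons are the diene, drawn with double bonds at C8-C3 and C4-C6. The partner in each reaction is a terminal alkyne with its triple bond at C5-C9, and C9 carries a hydrogen.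

Two bonds form in the same step, C4-C5 and C3-C9, and no bond breaks as drawn. C4-C6 drops to a single bond, C8-C3 drops to a single bond, and C6-C8 rises to a double bond. C5-C9 is a triple bond in the alkyne and a double bond in the product.

The one change is the group on C5: tert-butyl in the tert-butyl member, difluoromethyl in the difluoromethyl member. C5 is itself a reacting atom, the one that picks up the new bond to C4.

Each product is a bridged bicycle. The ring oxygen and the carbonyl carbon remain as a two-atom ester link between C3 and C4, and the changed group ends up on the alkene carbon C5.

The energies at both levels rest on the geometries optimised at B3LYP-D3(BJ)/def2-SVP; a barrier means, for both members, the height above the separated molecules; the barriers are given in electronic energy, in the gas phase; no lower barrier is named where the two lie within 1.0 kcal/mol.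

The barriers at B3LYP-D3(BJ)/def2-SVP are 17.1 kcal/mol for the tert-butyl member and 15.8 kcal/mol for the difluoromethyl member: the two lie 1.3 kcal/mol apart, and the difluoromethyl member has the lower barrier.

For the tert-butyl member the barrier at B3LYP-D3(BJ)/def2-TZVP is 21.1 kcal/mol, for the difluoromethyl member it is 20.0 kcal/mol; between the two lies a gap of 1.1 kcal/mol, the difluoromethyl member being the lower.

Between B3LYP-D3(BJ)/def2-SVP and B3LYP-D3(BJ)/def2-TZVP the two barriers move by +4.0 kcal/mol (the tert-butyl member) and +4.2 kcal/mol (the difluoromethyl member); taken as the difluoromethyl member's barrier less the tert-butyl member's, the gap is -1.3 kcal/mol at B3LYP-D3(BJ)/def2-SVP and -1.1 kcal/mol at B3LYP-D3(BJ)/def2-TZVP, a move of 0.2 kcal/mol.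

For the 533 pairs counted in this class, which 315 reactions make up, barriers move by 3.7 kcal/mol in the median, gaps by 0.5 kcal/mol, each taken without its sign; in eight of ten pairs the gap moves by 1.0 kcal/mol at most; the order that is called at B3LYP-D3(BJ)/def2-SVP, in 344 pairs, stands at B3LYP-D3(BJ)/def2-TZVP in 296, is turned round in none and is too close to call in 48; this pair is one of those counted.

If a further pair of this class is in question, the gap at B3LYP-D3(BJ)/def2-TZVP is estimated as the gap at B3LYP-D3(BJ)/def2-SVP, plus or minus 1.0 kcal/mol in eight cases of ten; the barriers themselves move at least twice as far: 3.7 kcal/mol in the median against 0.5 kcal/mol; none of these numbers says how accurate either level is.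

This pair's own move of the gap, 0.2 kcal/mol, lies within the 1.0 kcal/mol that covers eight cases of ten; the difluoromethyl member has the lower barrier at B3LYP-D3(BJ)/def2-SVP and at B3LYP-D3(BJ)/def2-TZVP alike: the order holds.

How often such an estimate holds was counted on some computed cases of the class; for further cases it may hold less often.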